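Notes to self on one saddle point and its many barriers. The step as drawn: `O=C1CC[N+:9](=[CH2:2])[N-:8]1.N#CC[N:3]=[CH2:6]>>N#CC[N:3]1[CH2:2][N:9]2CCC(=O)[N:8]2[CH2:6]1`. In the first partner, N8 carries the formal minus charge and is bonded to the carbonyl carbon of a five-membered ring. Its ring neighbour N9 carries the formal plus charge and holds the methylene carbon C2 by a double bond. In the second partner, N3 bears the cyanomethyl group and is doubly bonded to the methylene carbon C6.

The step drawn here, read from left to right, is a 1,3-dipolar cycloaddition of an azomethine imine to an imine.

The bonds C2-N3 and N8-C6 form. C2-N9 drops to a single bond, and N3-C6 drops to a single bond as well. Both new bonds belong to one saddle point, but what number do I write down for it? How far does that number move from one kind of energy to the next? And what happens to it when the zero moves from the separated molecules to the complex?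

Energies are given in electronic energy at ωB97M-V/def2-TZVP//B3LYP-D3(BJ)/def2-SVP in the gas phase, unless something else is named, and a barrier is counted from the separated molecules.

Start with the bare electronic energy: the saddle point carries a barrier of 3.9 kcal/mol in electronic energy above the separated molecules at ωB97M-V/def2-TZVP//B3LYP-D3(BJ)/def2-SVP in the gas phase. With zero-point energy, the step has a barrier of 6.1 kcal/mol in electronic energy with zero-point energy above the separated molecules at ωB97M-V/def2-TZVP//B3LYP-D3(BJ)/def2-SVP in the gas phase. The enthalpy entry is a barrier of 5.3 kcal/mol in enthalpy above the separated molecules at ωB97M-V/def2-TZVP//B3LYP-D3(BJ)/def2-SVP in the gas phase. Free energy with harmonic modes gives a barrier of 19.8 kcal/mol in free energy (harmonic, 1 atm) above the separated molecules at ωB97M-V/def2-TZVP//B3LYP-D3(BJ)/def2-SVP in the gas phase. The low-mode treatment turns that entry into a barrier of 19.9 kcal/mol in free energy (low modes after Grimme, 1 atm) above the separated molecules at ωB97M-V/def2-TZVP//B3LYP-D3(BJ)/def2-SVP in the gas phase.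

The standard state of a free energy for dissolved molecules is the reference concentration assigned to each species, a fixed amount of substance per volume in place of a fixed pressure. On that reference, the harmonic treatment has a barrier of 17.9 kcal/mol in free energy (harmonic, 1 M) above the separated molecules at ωB97M-V/def2-TZVP//B3LYP-D3(BJ)/def2-SVP in the gas phase. The low-mode treatment on the same reference has a barrier of 18.0 kcal/mol in free energy (low modes after Grimme, 1 M) above the separated molecules at ωB97M-V/def2-TZVP//B3LYP-D3(BJ)/def2-SVP in the gas phase.

Now the zero. The two partners also form a complex at the reactant end of the path, and that minimum is a starting point of its own. Counting from it, the saddle point carries a barrier of 18.0 kcal/mol in electronic energy above the complex of the two partners at ωB97M-V/def2-TZVP//B3LYP-D3(BJ)/def2-SVP in the gas phase. The same zero yields a barrier of 20.9 kcal/mol in free energy (harmonic, 1 M) above the complex of the two partners at ωB97M-V/def2-TZVP//B3LYP-D3(BJ)/def2-SVP in the gas phase.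

Last, where the step leads. The path has a reaction energy in electronic energy between the minima at the two ends of the path at ωB97M-V/def2-TZVP//B3LYP-D3(BJ)/def2-SVP in the gas phase that comes to -22.7 kcal/mol. It also has a reaction energy in electronic energy between the minima at the two ends of the path at B3LYP-D3(BJ)/def2-SVP in the gas phase that comes to -18.3 kcal/mol.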